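`c1(C)nnc(SCC(N(C[CH:1]=[CH2:7])c2[c:6]cc(cc2Br)C(C)C)=O)n1-c1ccc(cc1)C`

C7-C6 has to be made and C7-C1 becomes single, and the drawn structures show no bond that breaks outright: `c1(C)nnc(SCC(N(C[CH:1]=[CH2:7])c2[c:6]cc(cc2Br)C(C)C)=O)n1-c1ccc(cc1)C>>c1(cc(C(C)C)c[c:6]2[CH2:7][CH:1]CN(C(CSc3nnc(C)n3-c3ccc(C)cc3)=O)c12)Br`.

The drawing shows a six-membered ring closure by an aryl radical on an allyl group.

What sits on the reacting atoms? C6 is the aryl carbon that carries the unpaired electron, and it stands next to the ring carbon bearing the amide nitrogen. The other neighbour of that ring carbon bears the bromine. C7 is the terminal methylene of the allyl group and C1 is its inner carbon, joined through a methylene to the amide nitrogen. In the product the unpaired electron sits on C1, and C7 is a ring methylene. The acyl side of the amide runs through sulfur to a triazole ring, and nothing on it is drawn as changing.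

Two things need checking. How close do the two new bonding partners stand at the transition state, and what has become of the double bond there? In the reactant the double bond has C7-C1 of length 1.32 Å at the reactant end. The transition state shows C7-C6 measuring 2.35 Å in the transition state and C7-C1 at 1.34 Å in the transition state. What do the same two bonds look like once the ring is closed? The product has C7-C6 of length 1.51 Å at the path's product end and C7-C1 at 1.49 Å at the product end.

Geometry says nothing of cost, so what does reaching that saddle point demand? For the answer, gas-phase electronic energy is meant, measured from the minimum on the reactant side. A neural network potential named OrbMol v2 supplied both energies and geometries. The computation finds a barrier of 3.4 kcal/mol. And what of the energy of the product against the reactant? The step has a reaction energy that comes to -39.8 kcal/mol from the first minimum to the last. The path was traced from one initial conformer. The potential was fitted to ωB97M-V in def2-TZVPD.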